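The question: for the reaction `O=[S@:3]1[O:1][CH2:2][CH:4]=[CH:5][C@H:8]1c1ccncc1>>O=[S:3]=[O:1].c1cc(/[CH:8]=[CH:5]/[CH:4]=[CH2:2])ccn1`, how high is the barrier, how long are the two breaking bonds at the transition state, and where on the path does that transition state lie?

The forecaster thought that the products would be the favoured side: sulfur dioxide should be a very stable small molecule, and the diene should gain full conjugation with the pyridine ring. As drawn, from left to right, this step is a retro-hetero-Diels-Alder loss of sulfur dioxide from a sultine to a diene.

The ring as drawn has six atoms, in the sequence S3, O1, C2, C4, C5, C8 and back to S3. A second oxygen sits on S3 outside the ring, C2 is a methylene carbon, a double bond joins C4 and C5, and C8 carries one hydrogen and the pyridine ring. The drawing on the right shows what has to change. C8-S3 and C2-O1 break, C8-C5 and C4-C2 rise to double bonds, C5-C4 drops to a single bond, and O1-S3 rises to a double bond. Sulfur dioxide is thus built from S3 and its two oxygens, and the diene runs C2, C4, C5, C8 with the pyridine ring at its C8 end.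

The forecaster concluded from the stability of the two products that the step should run downhill. It reasoned that such a step would put the transition state near the middle of the path. Both bonds should then be partly broken, with the fragments not yet separated. From the same considerations it guessed a value for the barrier.

The two breaking bonds were expected to differ. The forecaster judged C8-S3 to be the weaker one. It reasoned that the pyridine ring on C8 would stabilise developing allylic character at that carbon, so C8-S3 should be the one stretched further at the transition state. C2-O1 was expected to be stronger and shorter in the reactant; it should stretch less in absolute terms while still being clearly on its way out. A distance was guessed for each of the two.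

Energies come next. Unless something else is named, an energy here is an electronic energy at ωB97M-V/def2-TZVP on geometries from B3LYP-D3(BJ)/def2-SVP in the gas phase, and a barrier is counted from the reactant at its lowest located minimum. For the climb to the saddle point the calculation gives a barrier of 23.6 kcal/mol in electronic energy above the reactant at its lowest located minimum at ωB97M-V/def2-TZVP//B3LYP-D3(BJ)/def2-SVP in the gas phase. The blind forecast of 22.0 kcal/mol for the barrier in electronic energy above the reactant at its lowest located minimum at ωB97M-V/def2-TZVP//B3LYP-D3(BJ)/def2-SVP in the gas phase lies 1.6 kcal/mol under the calculated value and counts as a hit. The balance between the two sides of the step stands at a 5.9 kcal/mol reaction energy in electronic energy between the separate, relaxed molecules of the two sides at ωB97M-V/def2-TZVP//B3LYP-D3(BJ)/def2-SVP in the gas phase.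

Now the saddle point itself, which has a single imaginary frequency of 416i cm-1. Along the path the bonds change in one stage. Of the stretching of the two breaking bonds in the imaginary mode, C2-O1 makes up 86%.

Take the bond that joins the pyridine-bearing carbon to sulfur: the optimised structures have a C8-S3 distance of 1.90 Å at the reactant end of the path and a C8-S3 distance of 2.38 Å at the transition state. The forecast of 2.48 Å for C8-S3 is 0.10 Å longer than the calculated value and counts as a hit.

Across the ring lies the carbon-oxygen bond, with a C2-O1 distance of 1.43 Å at the reactant end of the path and a C2-O1 distance of 1.89 Å at the transition state. The forecast of 2.08 Å for C2-O1 is 0.19 Å longer than the calculated value.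

Distances alone leave the bonding open, and a measure of it is needed. Charges are IAO charges and bond orders are Wiberg bond orders in the IAO basis, at B3LYP-D3(BJ)/def2-SVP. The two breaking bonds have a C8-S3 bond order of 0.34 at the transition state and a C2-O1 bond order of 0.46. The bond order of C2-O1 at the transition state, 0.46, is larger than that of C8-S3, 0.34. In the carbon chain of the coming diene the calculation shows a C8-C5 bond order of 1.34 at the transition state, a C4-C2 bond order of 1.37 and a C5-C4 bond order of 1.48. Inside the departing sulfur dioxide there is an O1-S3 bond order of 1.09.

The charges on the atoms of the sulfur dioxide unit can be set side by side. The ring oxygen has -0.56 e on O1 at the reactant end of the path and -0.66 e on O1 at the transition state, and sulfur has 1.24 e on S3 at the reactant end of the path and 1.24 e on S3 at the transition state.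

That leaves the position of the saddle point on the path. C8-S3 has made 59% of its change in bond order, and C2-O1 has made 52% of its change in bond order. The two breaking bonds have made 56% of their change in bond order on average. The blind forecast that the transition state would be central holds: the saddle point is central.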